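Let us stand at the reactant end of the path, where every bond is still as drawn, and put the whole reaction on the board: `O=C1CC[N+:3](=[CH2:1])[N-:6]1.Clc1ccc(C[C:2]#[CH:8])cc1>>O=C1CC[N:3]2[CH2:1][CH:8]=[C:2](Cc3ccc(Cl)cc3)[N:6]12`. As drawn, from left to right, this step is a 1,3-dipolar cycloaddition of an azomethine imine to an alkyne.

The left partner is `O=C1CC[N+:3](=[CH2:1])[N-:6]1`. Its ring has five members. Going round it we meet N3, two methylene carbons, a carbonyl carbon and N6, and N6 closes back onto N3. N3 carries the positive formal charge and a double bond out of the ring to the methylene end C1. N6 carries the negative formal charge. The right partner is `Clc1ccc(C[C:2]#[CH:8])cc1`. C8 is the terminal alkyne carbon and holds a hydrogen; C2 is the inner alkyne carbon and bears a methylene group, which links it to a chlorinated benzene ring.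

Now we read across the arrow. On the right stands `O=C1CC[N:3]2[CH2:1][CH:8]=[C:2](Cc3ccc(Cl)cc3)[N:6]12`. It has two five-membered rings that share a nitrogen-nitrogen bond. C1 is now bonded to C8, and N6 is bonded to C2. So two bonds form, C1-C8 and N6-C2. C1-N3 drops to a single bond, and C8-C2, a triple bond on the left, is a double bond on the right. C2 keeps its methylene group and C8 keeps its hydrogen.

We need two conventions on the board. Unless the sentence names something else, read every energy as electronic energy at B3LYP-D3(BJ)/def2-SVP in the gas phase and every barrier as measured from the complex of the two partners. By bond order is meant the Wiberg bond order in the IAO basis, by charge the IAO charge.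

Where does the transition state lie? The transition state lies at 33% of the stretch of the path in which the bonds change. Our eyes go to C1-C8 and N6-C2: the point at 33% of the stretch of the path in which the bonds change has an electronic energy at B3LYP-D3(BJ)/def2-SVP in the gas phase of 15.2 kcal/mol above the complex of the two partners, with 2.12 Å for C1-C8 (bond order 0.38), 2.40 Å for N6-C2 (0.22).

How high is the barrier? The calculation gives a 15.2 kcal/mol barrier in electronic energy above the complex of the two partners at B3LYP-D3(BJ)/def2-SVP in the gas phase. Beside it stands an 18.2 kcal/mol barrier in electronic energy above the complex of the two partners at ωB97M-V/def2-TZVP//B3LYP-D3(BJ)/def2-SVP in the gas phase.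

How far along is the transition state, counted in bond order? At the transition state the two forming bonds stand, on average, at 28% of their change in bond order; under 40% counts as early and over 60% as late, so it is early; the per cent of the stretch measures something else, the place on the way.

Do the two new bonds change together, or one after the other? Along the path N6-C2 lags behind C1-C8.

At which place on the path is each of the two new bonds at the midpoint of its change? C1-C8 is half changed at 40% of the stretch of the path in which the bonds change, and N6-C2 is half changed at 63% of that stretch. The path runs in one stage.

We look again at C1-C8 and N6-C2: the point at 74% of the stretch of the path in which the bonds change has an electronic energy at B3LYP-D3(BJ)/def2-SVP in the gas phase of 11.4 kcal/mol below the complex of the two partners, with 1.58 Å for C1-C8 (bond order 0.93), 1.93 Å for N6-C2 (0.67). The point at 74% of that stretch is not the path's end: its energy stands 38.0 kcal/mol above the minimum at the product end of the path. The step has a reaction energy of -49.4 kcal/mol in electronic energy between the minima at the two ends of the path at B3LYP-D3(BJ)/def2-SVP in the gas phase.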